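`CC/[CH:9]=[C:3](\F)C(=[OH+])[CH:4]=[CH2:2]`

Look for the bonds that have to be made and broken among the labelled atoms C2, C3, C4 and C9 as you read this reaction: `CC/[CH:9]=[C:3](\F)C(=[OH+])[CH:4]=[CH2:2]>>CC[C@H:9]1[CH2:2][CH+:4]C(O)=[C:3]1F`. As drawn, from left to right, this step is a Nazarov cyclisation.

What is the starting molecule? It is a ketone with a hydrogen added on its oxygen, and that oxygen bears the formal positive charge. The central carbon, which carries no label, holds two arms. One arm is a vinyl group: C4 is attached to the central carbon and is doubly bonded to C2, a methylene end. The other arm starts at C3, which bears the fluorine and is doubly bonded to C9. C9 bears one hydrogen and the ethyl group. So you have two carbon-carbon double bonds, one on each side of the central carbon, and their outer ends are C2 and C9.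

Which bond is new? C2-C9 forms, the one new bond of this step, and the list of bonds broken outright is empty. C2-C4 drops to a single bond, and C3-C9 drops to a single bond. What do you have in the product? A five-membered ring made of C2, C3, C4, C9 and the unlabelled carbon. C9 is now a stereocentre holding the ethyl group, C2 is a ring methylene, and C4 bears one hydrogen and the formal positive charge. The oxygen is a hydroxyl group on the unlabelled ring carbon, which is doubly bonded to C3, and C3 still bears the fluorine.

Barriers from the reactant at its lowest located minimum, in electronic energy, in the gas phase, on geometries optimised at B3LYP-D3(BJ)/def2-SVP. 22.2 kcal/mol at B3LYP-D3(BJ)/def2-SVP, 21.8 kcal/mol at B3LYP-D3(BJ)/def2-TZVP: this step's barrier moves by -0.4 kcal/mol between the two. Eight of ten of the 130 steps of its class computed alike show a move between -1.5 kcal/mol and +0.2 kcal/mol, with a median of -0.4 kcal/mol: this step lies inside that span. The class's median move, -0.4 kcal/mol, is small: what counts on a next step of this class computed alike is the allowance: the barrier at B3LYP-D3(BJ)/def2-SVP with the median added came within 1.1 kcal/mol of the barrier at B3LYP-D3(BJ)/def2-TZVP in eight of ten or more of these steps. On this step itself 22.2 kcal/mol with the median added gives 21.8 kcal/mol, 0.0 kcal/mol from the 21.8 kcal/mol at B3LYP-D3(BJ)/def2-TZVP: within that allowance; without the median added the miss is 0.4 kcal/mol; this step is itself among the 130 steps counted.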